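The cyclopropyl member is drawn as `CO[C:8]([O:2][C@@H:6](C1CC1)[CH:5]=[CH2:4])=[CH2:7]>>CO[C:8](=[O:2])[CH2:7][CH2:4]/[CH:5]=[CH:6]/C1CC1`, and the methylcarbamoyl member as `CNC(=O)[C@H:6]([CH:5]=[CH2:4])[O:2][C:8](OC)=[CH2:7]>>CNC(=O)/[CH:6]=[CH:5]/[CH2:4][CH2:7][C:8](OC)=[O:2]`.

The two reactions drawn here belong to one class: read from left to right, each is a Claisen-type [3,3]-sigmatropic rearrangement of an allyl vinyl or allyl aryl ether, sulfide or amine.

A single group separates the two structures: the substituent on C6 is a three-membered carbon ring in the cyclopropyl member and an amide group, a carbonyl carbon bearing a methylamino nitrogen, in the methylcarbamoyl member. Each reactant is an ether built around the oxygen O2. On one side, O2 is bonded to C8, a carbon that carries a methoxy group and a double bond to the methylene end C7. On the other side, O2 is bonded to C6, a stereogenic carbon that holds a hydrogen, the varied group and a vinyl unit in which C5 is double-bonded to the methylene end C4. In both members, C7-C4 forms and O2-C6 breaks. C8-O2 rises to a double bond, and C6-C5 rises to a double bond. C7-C8 drops to a single bond, and C5-C4 drops to a single bond. The varied group is attached directly to C6, an atom of the bond that breaks. Each product is a methyl ester whose carbonyl carbon C8 is linked through the methylene carbons C7 and C4 to the trans double bond C5-C6, with the varied group on C6.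

Either member's barrier starts from the reactant at its lowest located minimum; no structure is optimised anew for either level: the geometries are those of B3LYP-D3(BJ)/def2-SVP; gaps of 1.0 kcal/mol or less are left uncalled; the barriers are given in electronic energy, in the gas phase. The members are compared by their boat transition states, and the chair ones are left out.

At B3LYP-D3(BJ)/def2-SVP one finds a barrier of 19.6 kcal/mol for the cyclopropyl member and of 20.1 kcal/mol for the methylcarbamoyl member, a gap of 0.5 kcal/mol: too close to call.

For the cyclopropyl member the barrier at ωB97M-V/def2-TZVP is 24.9 kcal/mol, for the methylcarbamoyl member it is 26.9 kcal/mol; between the two lies a gap of 2.0 kcal/mol, the cyclopropyl member being the lower.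

The change from B3LYP-D3(BJ)/def2-SVP to ωB97M-V/def2-TZVP moves the cyclopropyl member's barrier by +5.3 kcal/mol and the methylcarbamoyl member's by +6.8 kcal/mol; taken as the methylcarbamoyl member's barrier less the cyclopropyl member's, the gap is +0.5 kcal/mol at B3LYP-D3(BJ)/def2-SVP and +2.0 kcal/mol at ωB97M-V/def2-TZVP, a move of 1.5 kcal/mol.

Over 1,459 counted pairs, made of 1,490 reactions of this class, a single barrier moves by a median of 6.2 kcal/mol, the gap of a pair by a median of 0.5 kcal/mol, signs left aside; eight of ten gaps stay within 1.1 kcal/mol; among the 841 pairs with a called gap at B3LYP-D3(BJ)/def2-SVP the order is the same at ωB97M-V/def2-TZVP for 701, the other way round for 2 and too close to call for 138; the count takes in this pair too.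

When a further pair of the class is taken up, carry the gap over from B3LYP-D3(BJ)/def2-SVP to ωB97M-V/def2-TZVP unchanged and allow 1.1 kcal/mol, which covers eight cases of ten; a barrier by itself moves by 6.2 kcal/mol in the median, at least twice as far as a gap (0.5 kcal/mol); these numbers are on the change of level alone, not on how true either level is.

For this pair the gap's move is 1.5 kcal/mol: beyond the 1.1 kcal/mol that covers eight cases of ten; at B3LYP-D3(BJ)/def2-SVP the two are too close to call; at ωB97M-V/def2-TZVP the cyclopropyl member has the lower barrier.

How often such an estimate holds was counted on some computed cases of the class; for further cases it may hold less often.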